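What could the forecaster see? Only the drawn structures: `COC(=O)c1cccc([C:6]#[N+:7][S-:4])c1.N#C[C:3]#[C:8]C#N>>COC(=O)c1cccc(-[c:6]2[n:7][s:4][c:8](C#N)[c:3]2C#N)c1`. It had the bonds that change, the level and the medium, and it had no number from the calculation: no energy, no distance, no charge. The step drawn here, read from left to right, is a 1,3-dipolar cycloaddition of a nitrile sulfide to an alkyne. Partner A is `COC(=O)c1cccc([C:6]#[N+:7][S-:4])c1`, which bears S4, C6 and N7, and partner B is `N#C[C:3]#[C:8]C#N`, which bears C3 and C8.

What can be read off the drawing? The aryl ring on C6 carries an ester group, and C3 and C8 each carry a cyano group. C6-C3 and S4-C8 are the two bonds that form. The product holds a five-membered ring of three carbons, one nitrogen and one sulfur. The drawing leaves three things open: how high the barrier is, how long each new bond stands at the saddle point, and how far along the path that point comes.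

The forecaster reasoned that partner A would have a high-lying occupied orbital concentrated on sulfur and that the two cyano groups would pull the empty orbital of partner B very low. It expected that pairing to give a strong interaction and a low barrier. The forecaster argued that building the new ring should be strongly exothermic, so the transition state should come early with both forming bonds still long. It reasoned that large sulfur would make long bonds, so S4-C8 should stay longer than C6-C3 at the transition state. From these lines the forecaster inferred a figure for the barrier and one for each forming distance.

Now each question in turn, and energies need their terms fixed before anything else: energies are given in electronic energy at ωB97M-V/def2-TZVP//B3LYP-D3(BJ)/def2-SVP in the gas phase, unless something else is named, and a barrier is counted from the separated molecules. How high is the barrier? On the geometries optimised at B3LYP-D3(BJ)/def2-SVP, the saddle point's and those of the minima on both sides, the barrier in electronic energy above the separated molecules in the gas phase comes to 6.0 kcal/mol at ωB97X-D/6-311+G(d,p), 6.2 kcal/mol at ωB97X-D/def2-TZVP and 3.4 kcal/mol at ωB97M-V/def2-TZVP. The blind forecast of 9.5 kcal/mol for the barrier in electronic energy above the separated molecules at ωB97M-V/def2-TZVP//B3LYP-D3(BJ)/def2-SVP in the gas phase lies 6.1 kcal/mol over the calculated value.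

What separates the two ends of the step? The calculation finds a -88.5 kcal/mol reaction energy in electronic energy between the separate, relaxed molecules of the two sides at ωB97M-V/def2-TZVP//B3LYP-D3(BJ)/def2-SVP in the gas phase.

Which orbital pair faces the narrower gap, and where does the charge go? The gap from the HOMO of partner B to the LUMO of partner A at B3LYP-D3(BJ)/def2-SVP, 6.9 eV, is larger than the gap from the HOMO of partner A to the LUMO of partner B at B3LYP-D3(BJ)/def2-SVP, 2.5 eV. Bond orders are Wiberg bond orders in the IAO basis and charges are IAO charges, at B3LYP-D3(BJ)/def2-SVP. In the calculation, partner A has given up 0.28 e of charge at the transition state.

What does it cost to bring the partners into shape? The electronic distortion energy of partner B at B3LYP-D3(BJ)/def2-SVP in the gas phase, 12.9 kcal/mol, is larger than that of partner A, 10.7 kcal/mol. Set against that cost stands an electronic interaction energy of -22.1 kcal/mol between the two distorted partners at the transition state at B3LYP-D3(BJ)/def2-SVP in the gas phase.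

Now the distances. The optimised saddle point has C6-C3 at 2.44 Å at the transition state. The forecast of 2.35 Å for C6-C3 is 0.09 Å shorter than the calculated value and counts as a hit.

The sulfur end comes next, and the same structure has S4-C8 at 2.49 Å. The forecast of 2.50 Å for S4-C8 is 0.01 Å longer than the calculated value and counts as a hit.

Can a distance alone say how far a bond has come? Its end point has to be known too. The path closes with C6-C3 at 1.45 Å at the product end of the path and S4-C8 at 1.73 Å.

A firmer measure is needed than length. The saddle point carries a C6-C3 bond order of 0.18 at the transition state and an S4-C8 bond order of 0.31. The two reacting bonds drawn triple in the reactants show a C6-N7 bond order of 2.20 and a C3-C8 bond order of 2.25.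

Is there anything to stop at on the way to the product? The path has a single stage. Do the two forming bonds move apart from each other? Along the path S4-C8 and C6-C3 change together.

What remains is the position of the saddle point on that path. C6-C3 stands at 15% of its change in bond order at the transition state, and S4-C8 stands at 25% of its change in bond order. The two forming bonds have made 20% of their change in bond order on average. The blind forecast that the transition state would be early holds: this is an early transition state.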